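What can be read off the drawing before any number is asked for? The reactant `C[C@]1(C=O)[NH:4][CH2:5]1` is a three-membered ring made of N4, C5 and a quaternary carbon. That quaternary carbon carries a methyl group and an aldehyde group, and it is joined to both N4 and C5. N4 bears one hydrogen of its own. C5 is a methylene carbon, and one of its hydrogens is H5. In the product `C[C@]1(C=O)[NH2+:4][CH-:5]1` the ring is still closed, N4 carries two hydrogens and a formal positive charge, and C5 keeps one hydrogen and a formal negative charge. Two bonds are involved: C5-H5 breaks and N4-H5 forms. N4 and C5 are direct neighbours, so the reacting atoms N4, C5 and H5 make a ring of three atoms at the transition state.

What would one expect from this alone? The forecaster reasoned that a hydrogen passing between two directly bonded atoms could not line up along either bond axis, and it reasoned that such a shift should therefore be costly. The forecaster noted that the aldehyde group stands on the quaternary carbon, so it expected no delocalisation of the developing negative charge on C5. The forecaster thought that the separated charges of the product would find no screening. From this it expected a transition state with the old bond largely gone and the new one largely made. The forecaster pictured the hydrogen leaving C5 and arriving at N4 in a single motion over a single saddle, so both bond changes should go hand in hand with no second stage.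

Before checking any of this, two conventions have to be known. On the energies, the level is B3LYP-D3(BJ)/def2-SVP in the gas phase and the energies are given in electronic energy, unless something else is named; a barrier is counted from the minimum at the reactant end of the path. On the bonds, by bond order is meant the Wiberg bond order in the IAO basis, by charge the IAO charge.

Where does H5 stand near the reactant end of the stretch, and what has the molecule paid there? The calculation gives this answer: 7% into the stretch of the path in which the bonds change, the electronic energy at B3LYP-D3(BJ)/def2-SVP in the gas phase stands at 47.7 kcal/mol above the minimum at the reactant end of the path; N4-H5 is 1.61 Å long (bond order 0.07), C5-H5 is 1.12 Å long (0.86).

How high does the path go? The calculation gives a barrier of 68.3 kcal/mol in electronic energy above the minimum at the reactant end of the path at B3LYP-D3(BJ)/def2-SVP in the gas phase. A second level on the same geometry gives a barrier of 67.2 kcal/mol in electronic energy above the minimum at the reactant end of the path at ωB97M-V/def2-TZVP//B3LYP-D3(BJ)/def2-SVP in the gas phase. On the height, the blind forecast of 55.0 kcal/mol for the barrier in electronic energy above the minimum at the reactant end of the path at B3LYP-D3(BJ)/def2-SVP in the gas phase came out 13.3 kcal/mol too low.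

Where along the stretch is that top? According to the calculation, the transition state lies at 51% of the stretch of the path in which the bonds change. On its position, the blind forecast that the transition state would be late does not hold: judged by how far the bond changes have come, the transition state is central.

How do the two bonds share the stretch? For the one to nitrogen, N4-H5 reaches half of its change at 47% of the stretch of the path in which the bonds change. For the one to carbon, C5-H5 reaches half of its change at 45% of that stretch. On the sequence, the blind forecast that the two bonds would change together along the path is left without a verdict here.

What remains to look at is the product end: to which atom does H5 belong there, and where is the energy? The calculation finds that 94% into the stretch of the path in which the bonds change, the electronic energy at B3LYP-D3(BJ)/def2-SVP in the gas phase stands at 62.6 kcal/mol above the minimum at the reactant end of the path; N4-H5 is 1.04 Å long (bond order 0.82), C5-H5 is 1.84 Å long (0.06).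

Does anything interrupt the passage between these ends? On the shape of the path, the blind forecast that the path would run in one stage holds: the path has a single stage.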